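In `CC(C)(C)[C:4](=[O:1])[N-:9][N+:6]#[C:3]c1ccc(C#N)cc1>>CC(C)(C)[c:4]1[o:1][c:3](-c2ccc(C#N)cc2)[n:6][n:9]1`, a tert-butyl group sits on C4 and a benzene ring sits on C3, with a cyano group on that ring para to the point of attachment.

As drawn, from left to right, this step is a ring closure of an N-acyl nitrile imine to a 1,3,4-oxadiazole.

The left side is an open chain of five atoms, running O1, C4, N9, N6, C3. C4 is a carbonyl carbon, double-bonded to O1 and single-bonded to N9. N9 carries a formal negative charge and is joined to N6, which carries a formal positive charge. N6 is triple-bonded to C3, whose other neighbour is the benzene ring. The molecule as a whole is neutral, and the two ends of the chain, O1 and C3, are the atoms that become bonded.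

The right side is an oxadiazole, a five-membered ring of two carbons, two nitrogens and one oxygen, with no formal charge on any atom. Within it, O1 stands between C3 and C4, while N6 is attached to C3 and N9 to C4. The one new bond is C3-O1, and the drawing has no bond gone. Written with localised double bonds in the ring, the product differs from the reactant at three further bonds. C4-O1 drops to a single bond. N9-C4 rises to a double bond. C3-N6, triple on the left, drops to a double bond. C3 has two neighbours in the reactant and three in the product, and O1 has one and two.

The geometries come from B3LYP-D3(BJ)/def2-SVP and stay the same at both levels; a reaction energy is the difference between the reactant and the product, each at its lowest located minimum; all energies are electronic energies in the gas phase.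

At B3LYP-D3(BJ)/def2-SVP this step's reaction energy is -33.5 kcal/mol; at B3LYP-D3(BJ)/def2-TZVP it is -33.0 kcal/mol; the shift is +0.5 kcal/mol.

Within the class, over 134 counted steps, the median shift is +0.9 kcal/mol, with eight of ten between +0.1 kcal/mol and +1.4 kcal/mol; this step, not one of those counted, lies inside that span.

As to a further step of the class, the class's rule gives that step's reaction energy at B3LYP-D3(BJ)/def2-TZVP as the one at B3LYP-D3(BJ)/def2-SVP plus 0.9 kcal/mol, usually to within 0.8 kcal/mol (how far that span reaches from its median); that margin is on the change of level alone; 0.8 kcal/mol of margin on a median of 0.9 kcal/mol is more than half: what carries to a further step is the direction of the shift more than its size.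

Worked on this step, -33.5 kcal/mol plus 0.9 kcal/mol makes -32.6 kcal/mol; the value computed at B3LYP-D3(BJ)/def2-TZVP is -33.0 kcal/mol, 0.4 kcal/mol away, inside the margin; taken over unchanged, the value at B3LYP-D3(BJ)/def2-SVP would lie 0.5 kcal/mol from the one at B3LYP-D3(BJ)/def2-TZVP.

How often such an estimate holds was counted on some computed cases of the class; for further cases it may hold less often.

B3LYP-D3(BJ)/def2-TZVP puts this step's reaction energy too high: on the same geometries ωB97M-V/def2-TZVP gives -43.8 kcal/mol.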